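Student: How high is the barrier when the acetyl group in `C=C(C(C)=O)C(C)=O` moves from carbon to oxygen, and what does the transition state look like?

Tutor: Let me start with somebody who had only the drawings. On seeing the structures, the forecaster thought of an acyl shift across a small ring. The forecaster pictured a lone pair on the neighbouring carbonyl oxygen attacking the acyl carbon. It reasoned that the electrons of the departing carbon-carbon bond would flow inward to build the cumulated double bond. The forecaster argued that an in-plane attack on the acyl carbon should keep the cost below that of a forbidden shift, but it expected the small ring and the new cumulated double bond to stay costly. The forecaster judged the product to be the less stable side, so it expected a late transition state. At that point the new carbon-oxygen bond should already be fairly short, and the old carbon-carbon bond should be substantially stretched.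

Now read the drawings yourself, in `C=[C:6]([C:5](C)=[O:4])[C:9](C)=O>>C=[C:6]=[C:5](C)[O:4][C:9](C)=O`. C9 is the carbonyl carbon of the migrating acetyl group. C9-O4 forms and C9-C6 breaks. C5-C6 rises to a double bond, and C5-O4 drops to a single bond. The atoms C9, C6, C5 and O4 close a ring of four atoms at the transition state. The product is `C=C=C(C)OC(C)=O`.

Next, the geometry of the saddle point, which the calculation characterises by a single imaginary frequency of 628i cm-1. For the new bond the calculation gives C9-O4 measuring 1.68 Å at the transition state. On this length, the forecast of 1.85 Å for C9-O4 came out 0.17 Å too long. For the old bond it gives C9-C6 measuring 2.03 Å. On this one, the forecast of 2.05 Å for C9-C6 came out 0.02 Å too long, which counts as a hit.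

Lengths alone leave open how far each bond has come, and for that we turn to bond orders. A word on terms: by bond order is meant the Wiberg bond order in the IAO basis, by charge the IAO charge, at B3LYP-D3(BJ)/def2-SVP. The calculation finds C9-O4 with a bond order of 0.55 at the transition state and C9-C6 with a bond order of 0.39. The two bonds inside the ring that only change their order show up as C5-C6 with a bond order of 1.39 and C5-O4 with a bond order of 1.34. Put as progress, C9-O4 stands at 54% of its change in bond order, while C9-C6 stands at 61% of its change in bond order. As for the course of the path, the path has a single stage, and along the path C9-C6 and C9-O4 change together. The calculation also gives a synchronicity of 0.94 at the transition state. On the position of the saddle point along the path: the blind forecast that the transition state would be late does not hold: this is a central transition state.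

That leaves your question about the height. On the convention: what follows is electronic energy at ωB97M-V/def2-TZVP on geometries from B3LYP-D3(BJ)/def2-SVP in the gas phase wherever nothing else is named, with each barrier counted from the minimum at the reactant end of the path. Between the two ends, the calculation gives a reaction energy of 21.4 kcal/mol in electronic energy between the minima at the two ends of the path at ωB97M-V/def2-TZVP//B3LYP-D3(BJ)/def2-SVP in the gas phase. For the climb itself it gives a barrier of 57.3 kcal/mol in electronic energy above the minimum at the reactant end of the path at ωB97M-V/def2-TZVP//B3LYP-D3(BJ)/def2-SVP in the gas phase. On the barrier, the blind forecast of 38.0 kcal/mol for the barrier in electronic energy above the minimum at the reactant end of the path at ωB97M-V/def2-TZVP//B3LYP-D3(BJ)/def2-SVP in the gas phase came out 19.3 kcal/mol too low.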